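Let us take stock of what the forecaster could see and what it could not. It had the two reactants, `C=[C:6](C)[NH:5]N` and `[H]/N=[CH:2]\[NH2:3]`, and the two products, `C=[C:6](C)[NH2:3]` and `[H]/N=[CH:2]\[NH:5]N`. It was told which bonds change. It saw no energy, no length and no bond order from any calculation.

What do the drawings say by themselves? In the reactants N5 is bonded to C6 and N3 is bonded to C2. In the products the partners are swapped. N5-C2 forms and C6-N3 forms. N3-C2 breaks and N5-C6 breaks. The four reacting atoms make a ring of four atoms at the transition state. C6 carries a methyl group and a double bond to a methylene end. C2 carries a double bond to an imine nitrogen.

How high did the forecaster think the barrier would be? The forecaster reasoned that a four-membered ring of this kind should be costly to build. It reasoned that both carbons would have to pyramidalise and give up their conjugation. It thought that no proton transfer or catalyst would help, and that C6 should be a poor electrophile. The forecaster argued that the nitrogen lone pairs and an electrophilic C2 should keep the barrier from going beyond the range it had in mind.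

Where did it place the transition state? The forecaster reasoned that the same kinds of bond are made and broken, so that the two sides should differ little in energy. It concluded that the transition state should be central.

And the two lengths? The forecaster thought that C2 would take up a nucleophile readily and could carry both nitrogens at once. It expected N5-C2 to be fairly well formed for that reason. The forecaster pictured C6 as the reluctant site, so that N5-C6 should be considerably stretched.

Bond orders (Wiberg, IAO basis) and IAO charges are ours, at B3LYP-D3(BJ)/def2-SVP on the geometries of the RGD1 data set. The saddle point and the energies are that set's own: electronic energies at B3LYP-D3/TZVP in the gas phase, each side as the set optimised it, each molecule on its own. The set assigned the saddle point to this reaction with a trained classifier, and it reports no path followed from it at a DFT level.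

You may want the geometry before the energies. Look at the bond from the hydrazine nitrogen to the amidine carbon: the optimised saddle point has N5-C2 at 1.99 Å at the transition state, with an N5-C2 bond order of 0.37. The forecast of 1.55 Å for N5-C2 came out 0.44 Å too short.

What about the bond that this nitrogen gives up? The same structure shows N5-C6 at 1.76 Å and an N5-C6 bond order of 0.59. On this length, the forecast of 1.90 Å for N5-C6 came out 0.14 Å too long, which counts as a hit.

The other nitrogen, N3, completes the ring. C6-N3 at the transition state, 1.57 Å, and N3-C2, 1.54 Å, are about the same. Its two bond orders come out as a C6-N3 bond order of 0.81 at the transition state and an N3-C2 bond order of 0.83.

How far has each bond come? For the two bonds at N5: N5-C2 has made 32% of its change in bond order, and N5-C6 has made 48% of its change in bond order. For the two at N3: C6-N3 has made 71% of its change in bond order, and N3-C2 has made 30% of its change in bond order. At the transition state, C6-N3 is further along than N5-C2. The four shares give a synchronicity of 0.79 at the transition state. On average the four forming and breaking bonds stand at 45% of their change in bond order at the transition state. Now to the position of the saddle point: the blind forecast that the transition state would be central holds: the transition state is central.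

That leaves the energies. Between the two sides the calculation finds a reaction energy of -3.1 kcal/mol. For the way back there is a reverse barrier of 75.6 kcal/mol above the separate products. In the forward direction the data set has a barrier of 72.5 kcal/mol above the separate reactants. The blind forecast of 70.0 kcal/mol for the barrier came out 2.5 kcal/mol too low.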